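`CC[C:6](C)=[N+:2]=[N-:5].COC[C:8]#[CH:7]>>CC[C@@:6]1(C)[N:2]=[N:5][CH:7]=[C:8]1COC`

`CC[C:6](C)=[N+:2]=[N-:5].C[C:8]#[CH:7]>>CC[C@@:6]1(C)[N:2]=[N:5][CH:7]=[C:8]1C`

Each of the two reactions drawn here, read from left to right, is a 1,3-dipolar cycloaddition of a diazo compound to an alkyne.

The single change between the two structures lies on the alkyne carbon C8: the methoxymethyl member carries a methoxymethyl group there, the methyl member a methyl group. In the methoxymethyl group, a methylene carbon bonded to C8 bears an oxygen, and that oxygen bears a methyl group. The other alkyne carbon, C7, carries a hydrogen in both members. The diazo compound is common to both members: its carbon C6 bears an ethyl group and a methyl group and is doubly bonded to N2, which has a formal positive charge and is doubly bonded to the terminal N5, with a formal negative charge. Both reactions form two bonds, C6-C8 and N5-C7, and these close a ring through the three atoms of the diazo unit and the two alkyne carbons. The changed group stands on C8, an atom of a forming bond. No bond breaks as drawn: C6-N2 drops to a single bond, and C8-C7 drops from a triple to a double bond. Each product is a neutral five-membered ring of C6, N2, N5, C7 and C8, with double bonds between N2 and N5 and between C7 and C8. C6 is a saturated ring carbon holding the ethyl and methyl groups.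

Electronic energy and the gas phase hold for every barrier here; one set of geometries, from B3LYP-D3(BJ)/def2-SVP, serves both levels; which barrier is the lower is said only for gaps over 1.0 kcal/mol; a barrier means, for both members, the height above the separated molecules. At B3LYP/def2-SVP, the methoxymethyl member has a barrier of 16.4 kcal/mol and the methyl member one of 19.2 kcal/mol: the methoxymethyl member has the lower one, by 2.8 kcal/mol. At B3LYP-D3(BJ)/def2-SVP the calculation gives 8.0 kcal/mol for the methoxymethyl member and 12.0 kcal/mol for the methyl member; the gap is 4.0 kcal/mol, and the lower barrier is the methoxymethyl member's. With the change of level the methoxymethyl member's barrier moves by -8.4 kcal/mol and the methyl member's by -7.2 kcal/mol; the gap between the two, counted as the methyl member's barrier less the methoxymethyl member's, changes from +2.8 kcal/mol to +4.0 kcal/mol, by 1.2 kcal/mol. Taking the counted pairs of the class together, 327 pairs of 313 reactions, a gap moves by 0.7 kcal/mol in the median where a barrier moves by 6.9 kcal/mol (sizes alone), and by 1.8 kcal/mol or less in eight pairs of ten; counted over the 238 pairs whose gap is called at B3LYP/def2-SVP: the same order at B3LYP-D3(BJ)/def2-SVP in 184, the other order in 11, too close to call in 43; the count holds this pair too. As for a further pair of this class, the gap at B3LYP/def2-SVP stands for the gap at B3LYP-D3(BJ)/def2-SVP, give or take 1.8 kcal/mol in eight cases of ten; a barrier by itself moves by 6.9 kcal/mol in the median, at least twice as far as a gap (0.7 kcal/mol); what is counted is how the change of level carries through a pair, not the error of either level. This pair's own move of the gap, 1.2 kcal/mol, lies within the 1.8 kcal/mol of eight in ten; the pair's order holds: the methoxymethyl member has the lower barrier at B3LYP/def2-SVP and at B3LYP-D3(BJ)/def2-SVP.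

How often such an estimate holds was counted on some computed cases of the class; for further cases it may hold less often.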